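Note to self: start with what sits at the reacting atoms in `C[N-:8][N+:7]#[C:9]C(F)(F)F.CC(=O)O[C:6]1=[CH:5]CCC1>>CC(=O)O[C@:6]12CCC[C@H:5]1[N:8](C)[N:7]=[C:9]2C(F)(F)F`. The step drawn here, read from left to right, is a 1,3-dipolar cycloaddition of a nitrile imine to an alkene.

The nitrile imine `C[N-:8][N+:7]#[C:9]C(F)(F)F` has a three-atom chain running C9, N7, N8. C9 carries a trifluoromethyl group and is joined to N7 by a triple bond. N7 bears the formal plus charge and has no substituent of its own. N8 bears the formal minus charge and a methyl group. The alkene `CC(=O)O[C:6]1=[CH:5]CCC1` is a cyclopentene, with five carbons in its ring. Its double bond runs between C6 and C5. C6 carries the acetate group through the ester oxygen, so it has no hydrogen. C5 carries one hydrogen, and each of the two alkene carbons has a ring methylene as its other neighbour.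

Now the pairing as drawn. The carbon end of the chain, with its trifluoromethyl group, meets the alkene carbon that holds the acetate group. The methylated nitrogen meets the alkene carbon that holds the hydrogen. So C9-C6 forms and N8-C5 forms in the same step, and those are the two new bonds. C6-C5 drops to a single bond, and C9-N7 drops to a double bond.

The product `CC(=O)O[C@:6]12CCC[C@H:5]1[N:8](C)[N:7]=[C:9]2C(F)(F)F` has a new five-membered ring made of C9, N7, N8, C5 and C6, fused to the old carbon ring through C6-C5, and it carries no formal charges. C6 now bears the acetate group and C9, C5 now bears N8 and keeps its hydrogen, and C9 keeps the trifluoromethyl group.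

Geometries from B3LYP-D3(BJ)/def2-SVP; on them electronic energies in the gas phase, barriers from the complex of the two partners. The barriers here count from the complex to which the two molecules first bind: at B3LYP-D3(BJ)/def2-SVP it lies 9.4 kcal/mol below them, and from them the barrier would read -1.1 kcal/mol, a negative number. One caution: in a basis of this size each partner borrows the other's basis functions once the two are close, which lowers the complex and the transition state by a few kcal/mol against the separated molecules (basis-set superposition). This step's barrier is 8.3 kcal/mol at B3LYP-D3(BJ)/def2-SVP and 11.2 kcal/mol at ωB97M-V/def2-TZVP: it moves by +2.9 kcal/mol. Of its class 285 steps are computed alike: for them that move has a median of +1.8 kcal/mol, and eight of ten lie between +0.5 kcal/mol and +3.1 kcal/mol: this step lies inside that span. Add the class's median to a barrier at B3LYP-D3(BJ)/def2-SVP: in eight of ten or more of these steps the sum lay within 1.3 kcal/mol of the barrier at ωB97M-V/def2-TZVP; on a next step of the class allow for as much. For this step the sum is 10.1 kcal/mol and the barrier at ωB97M-V/def2-TZVP 11.2 kcal/mol: 1.1 kcal/mol apart, within the allowance; without the median added the miss is 2.9 kcal/mol; this step is itself among the 285 steps counted.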